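This case joins a dihydroquinolinone ketone and an iridium hydride complex in one step: `FC(F)(F)c1ccc([C@H]2C[C:2](=[O:1])c3ccccc3N2)cc1.[IrH+:5]<-1<-2<-3<-45(<-[c]6(C)[c]4([c]3([c]2([c-]61C)C)C)C)<-[NH2:6]CC[N:3]5S(=O)(=O)c1ccc(C)cc1>>FC(F)(F)c1ccc([C@H]2C[C@@H:2]([OH:1])c3ccccc3N2)cc1.[Ir+:5]<-1<-2<-3<-45(<-[c]6(C)[c-]1([c]4([c]2([c]63C)C)C)C)[N:3](CC[NH:6]5)S(c1ccc(C)cc1)(=O)=O`. As the drawing has it, C2-H5 and O1-H6 form, and Ir5-H5 and N6-H6 break. The step is the reduction of a carbonyl group by an iridium hydride and the amine bound beside it. In the starting complex Ir5 carries pentamethylcyclopentadienyl and a tosylated ethylenediamine. Energies and coordinates rest on OrbMol v2 (a neural network potential). An arrow in the drawing shows a ligand atom that lends electrons to the metal, and neighbouring carbons with arrows are held side-on as one unit. The charges drawn on the metal and on its ring cancel, and the complex is neutral. On the metal, Ir5 carries H5, the tosyl-bearing N3 and N6, which carries H6, and an ethane bridge links both nitrogens. In the ketone, C2 carries O1 and stands in a ring fused to a benzene ring, with a ring nitrogen attached to that benzene ring and a trifluoromethylphenyl group on the carbon beside that nitrogen. At the start and at the end the two drawn molecules lie together as one complex.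

The forecaster had the drawing, the kind of step, the method and a note on the starting form, and no number. The forecaster judged the hydride on Ir5 fairly electron-rich, the pentamethylcyclopentadienyl ring being a strong donor, and took H5 to move readily to C2. The tosyl group, pulling density from N3, was thought to steady the emerging amido metal fragment as N3 donated to Ir5, while N6-H6 stayed a good hydrogen-bond donor to O1. The forecaster rated the ketone a weak acceptor, reasoning that the ring nitrogen pushed density through the fused ring into the carbonyl and that losing that conjugation would raise the barrier and make the reduction less favourable. It gave the remote trifluoromethylaryl group little weight, apart from some slight strain against the methylated ring. The forecaster pictured a concerted, asynchronous outer-sphere saddle point, with hydride transfer leading and the proton passing from N6 to O1 behind it, and a hydrogen-bonded start in the gas phase pointed to a modest barrier. The product alcohol could hydrogen-bond to the amido fragment, but the lost conjugation and the strong metal-hydride bond were taken to leave the step slightly uphill. From that it judged the saddle point somewhat late, with C2-H5 well shortened from a nonbonded contact and Ir5-H5 only moderately stretched.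

OrbMol v2 approximates ωB97M-V/def2-TZVPD, and a small network trained at this level on similar steps corrected the electronic energies. Zero-point energy is not part of the electronic energies, while a hydrogen moves in this step. The zero is the starting minimum, with gas-phase electronic energy. The path crosses a saddle point 20.3 kcal/mol above the start. The start is one located arrangement of the partners, in one conformer, which need not be the lowest. The guess for the barrier, 12.0 kcal/mol, ended up 8.3 kcal/mol too low. The end lies 10.0 kcal/mol above the start, which leaves 10.3 kcal/mol for the reverse step. The guess of 4.0 kcal/mol for the end minus the start was 6.0 kcal/mol too low.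

The geometries follow the same hydrogens. Ir5-H5 is 1.57 Å in the first minimum and 1.89 Å at the transition state. The forecast of 1.71 Å for Ir5-H5 at the transition state was 0.18 Å too short. C2-H5 is 1.23 Å at the transition state and 1.10 Å in the second minimum. The forecast of 1.55 Å for C2-H5 at the saddle point came out 0.32 Å too long. At the transition state the angle Ir5-H5-C2 comes to 155°. The hydride still bridges metal and carbon at the saddle point, nearer to carbon, while the proton is on the move. N6-H6 runs from 1.02 Å in the first minimum to 1.19 Å at the saddle. In the second minimum O1-H6 is 0.98 Å. No length is given for O1-H6 at the saddle point, where the method is less certain. In the first minimum O1-C2 is 1.22 Å, at the transition state 1.33 Å, in the second minimum 1.41 Å. In the first minimum Ir5-N6 is 2.15 Å, at the transition state 2.09 Å, in the second minimum 1.99 Å; in the first minimum Ir5-N3 is 2.16 Å, at the saddle point 2.10 Å, in the second minimum 2.02 Å.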